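`C[Si](C)(C)[C:5](=[CH2:7])[CH2:4][Se@@:8](C)=[O:3]`

A: C7-O3 has to be made and C4-Se8 has to be broken. The whole change, as drawn, is `C[Si](C)(C)[C:5](=[CH2:7])[CH2:4][Se@@:8](C)=[O:3]>>C[Si](C)(C)[C:5]([CH2:7][O:3][Se:8]C)=[CH2:4]`.

B: Name the class of the step.

A: The step drawn here, read from left to right, is a [2,3]-sigmatropic rearrangement of an allylic sulfoxide or selenoxide (the Mislow-Evans type).

B: Walk me through the atoms on the left-hand side.

A: Se8 carries O3, a methyl group and C4. C4 is a methylene carbon bonded to C5. C5 holds the trimethylsilyl group and the double bond to the methylene carbon C7.

B: And on the right-hand side?

A: O3 stands between Se8 and C7, Se8 keeps its methyl group, and the trimethylsilyl group stays on C5. The double bond now lies between C5 and C4.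

B: So the two methylene carbons swap roles. On the left C4 is tied to selenium and C7 is the terminal carbon; on the right C7 is tied to oxygen and C4 is the terminal carbon. C7-C5 drops to a single bond, C5-C4 rises to a double bond, and Se8-O3 drops to a single bond.

A: Yes. O3, Se8, C4, C5 and C7 are the reacting atoms, and they form a ring of five atoms at the transition state.

B: Fix the conventions, then we can follow the path.

A: Energies are given in electronic energy at B3LYP-D3(BJ)/def2-SVP in the gas phase, unless something else is named, and a barrier is counted from the minimum at the reactant end of the path. Bond orders are Wiberg bond orders in the IAO basis and charges are IAO charges.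

B: What lengths do C7-O3 and C4-Se8 have on the climb?

A: In the calculation, at 24% of the stretch of the path in which the bonds change the electronic energy at B3LYP-D3(BJ)/def2-SVP in the gas phase is 8.4 kcal/mol above the minimum at the reactant end of the path, with C7-O3 at 2.54 Å (bond order 0.10), C4-Se8 at 2.19 Å (0.68).

B: Where does the transition state lie?

A: On the computed path, the transition state comes at 52% of the stretch of the path in which the bonds change.

B: And by bond order?

A: The two forming and breaking bonds have made 40% of their change in bond order at the transition state, on average: by that measure (under 40% early, over 60% late) it is central; where it lies on the way, in per cent of the stretch, is another measure.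

B: How high is the barrier?

A: Computed, the climb comes out as a 13.0 kcal/mol barrier in electronic energy above the minimum at the reactant end of the path at B3LYP-D3(BJ)/def2-SVP in the gas phase. Beside it stands a 19.0 kcal/mol barrier in electronic energy above the minimum at the reactant end of the path at ωB97M-V/def2-TZVP//B3LYP-D3(BJ)/def2-SVP in the gas phase. The path runs in one stage.

B: What do C7-O3 and C4-Se8 show at the top of the climb?

A: Along the computed path, at 52% of the stretch of the path in which the bonds change the electronic energy at B3LYP-D3(BJ)/def2-SVP in the gas phase is 13.0 kcal/mol above the minimum at the reactant end of the path, with C7-O3 at 2.12 Å (bond order 0.33), C4-Se8 at 2.48 Å (0.43). The point at 52% of that stretch is not the path's end: its energy stands 28.0 kcal/mol above the minimum at the product end of the path. The calculation gives a reaction energy in electronic energy between the minima at the two ends of the path at B3LYP-D3(BJ)/def2-SVP in the gas phase that comes to -15.0 kcal/mol.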